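A: Here is the step: `[Pd+:3]<-1<-2(<-[CH2:4]=[CH2:5]2)([c:1]2cc3[nH]nc(NC(=O)CCC)c3cc2-c2ccc(cc2)C)<-[P:2](C(C)C)(CC[P:6]1(C(C)C)C(C)C)C(C)C>>[Pd+:3]<-1<-23(<-[cH]4c5[nH]nc(NC(=O)CCC)c5cc(-c5ccc(cc5)C)[c:1]24[CH2:5][CH2:4]3)<-[P:2](C(C)C)(CC[P:6]1(C(C)C)C(C)C)C(C)C`. Start at the far end of the butanoyl chain. Its carbonyl carbon sits on an amide nitrogen, and that nitrogen sits on the pyrazole ring of an indazole. That ring has a nitrogen with its hydrogen beside a bare nitrogen, and the amide holds the carbon next to the bare nitrogen. Now cross into the fused benzene ring. It carries a methylphenyl group, and the carbon beside that group is C1, which is bonded to the metal, Pd3.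

B: What else sits on Pd3? In the starting complex Pd3 bears bis(diisopropylphosphino)ethane. An ethene, C4-C5, also sits on the metal side-on. Energies and coordinates rest on a neural network potential, OrbMol v2.

A: And what does the step do?

B: The step is the shift of an aryl carbon from cationic palladium to a bound alkene. As drawn, C1-C5 forms, Pd3-C5 breaks, C4-C5 drops to a single bond and Pd3-C1 loosens. In the end form a chain runs through C1-C5-C4, and C4 is bonded to Pd3.

A: The drawing leaves some things open. Which atoms lie opposite the phosphorus atoms on Pd3?

B: On Pd3, C1 lies opposite P2 at the start and C4 opposite P6 at the end; forms with the ligands rearranged were not examined.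

A: Does the alkene have to turn before it reacts?

B: At the start the alkene already lies in the plane of the other ligands, and the cost of turning it from an upright form is not counted.

A: Where does the aryl ring end up?

B: The ring that moved stays on Pd3 at the end, side-on through C1 and its neighbour.

A: And the charge?

B: The whole holds a single positive charge, with no counterion.

A: Walk me through the shape, starting with the new bond.

B: C1-C5 is 2.04 Å at the top, against 2.65 Å at the outset and 1.52 Å at the finish. C4-C5 comes to 1.42 Å at the top, against 1.35 Å at the outset and 1.52 Å at the finish.

A: Now the bonds to the metal.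

B: Pd3-C1 passes from 2.07 Å at the outset to 2.16 Å at the top. Pd3-C5 runs from 2.37 Å at the outset to 2.32 Å at the top and to 2.72 Å at the finish. Pd3-C4 is 2.12 Å at the top and 2.06 Å at the finish.

A: And the phosphorus atoms?

B: Pd3-P2 is 2.41 Å at the outset, 2.32 Å at the top and 2.26 Å at the finish. At the outset Pd3-P6 is 2.29 Å, at the top 2.34 Å, at the finish 2.40 Å.

A: Now the energies. OrbMol v2 approximates ωB97M-V/def2-TZVPD; a small network trained at this level on similar steps corrected the electronic energies.

B: What does the profile look like?

A: The scale is gas-phase electronic energy, from the starting form. The step ends 20.5 kcal/mol below its start. This step has an activation barrier of 7.4 kcal/mol. The barrier belongs to a single initial conformer.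

B: And in reverse?

A: The same profile gives a barrier of 27.9 kcal/mol for the way back. Only this one step of the cycle was computed.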